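Begin with what the drawing shows, and with nothing beyond it: `CC(C)/[CH:7]=[S+:3]/[O-:8].C1CC1[CH:2]=[CH2:5]>>CC(C)[C@H:7]1[S:3][O:8][C@H:2](C2CC2)[CH2:5]1`. The dipole `CC(C)/[CH:7]=[S+:3]/[O-:8]` has an isopropyl group on C7, and C7 is joined to S3, which carries O8. The alkene `[CH2:5]=[CH:2]C1CC1` has a bare methylene end, C5, and a cyclopropyl group on C2. The second reaction is `CC(C)/[CH:7]=[S+:3]/[O-:8].Brc1ccc([CH:2]=[CH2:5])cc1>>CC(C)[C@@H:7]1[S:3][O:8][C@@H:2](c2ccc(Br)cc2)[CH2:5]1`. Its dipole is the same, and C2 now bears a 4-bromophenyl group. Two bonds must form, C7-C5 and O8-C2. C7-S3 drops to a single bond, and C5-C2 drops to a single bond. The product is a five-membered ring of C7, S3, O8, C2 and C5. The varied group stands on C2, an atom that gains a bond.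

The drawing alone cannot say what this swap does to the barrier. What could be argued from it? The forecaster reasoned that the electronic character of the group on C2 would decide the comparison. It assumed that C2 would carry some positive character at the transition state. It expected the conjugated 4-bromophenyl group to spread that charge over its ring and to lower the alkene's empty orbital. The forecaster thought that the cyclopropyl group would stabilise the same charge through its bent bonds but would extend no conjugation across the alkene. The forecaster concluded that the 4-bromophenyl member should have the lower barrier. It reasoned that the cyclopropyl group would recover part of the difference, and it guessed a size for the remaining gap.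

Energies are given in electronic energy at ωB97M-V/def2-TZVP//B3LYP-D3(BJ)/def2-SVP in the gas phase, unless something else is named, and a barrier is counted from the separated molecules. The members are compared by their exo transition states, and the endo ones are left out. The blind forecast that the 4-bromophenyl member would have the lower barrier holds: the barrier in electronic energy above the separated molecules at ωB97M-V/def2-TZVP//B3LYP-D3(BJ)/def2-SVP in the gas phase for the 4-bromophenyl member, 17.6 kcal/mol, is lower than that for the cyclopropyl member, 18.8 kcal/mol. On the size of the gap, the blind forecast of 2.5 kcal/mol for the gap by which the 4-bromophenyl member would lie below the other, both barriers taken in electronic energy above the separated molecules at ωB97M-V/def2-TZVP//B3LYP-D3(BJ)/def2-SVP in the gas phase, came out 1.3 kcal/mol too large, which counts as a hit. Between the two reactions, the barrier in electronic energy above the separated molecules at ωB97M-V/def2-TZVP//B3LYP-D3(BJ)/def2-SVP in the gas phase of the 4-bromophenyl member lies 1.2 kcal/mol below that of the cyclopropyl member.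

A pair of barriers says nothing about the structures behind them, and those have to be examined separately. The bond orders are of Wiberg's kind, in the IAO basis and the charges are IAO charges, at B3LYP-D3(BJ)/def2-SVP. The bond to ask about now is O8-C2, the one that forms at the atom holding the varied group, and then C7-C5. At the transition state of the 4-bromophenyl member, O8-C2 is less advanced than C7-C5. Does the swap move either bond, or the charges at the other reacting atoms? The two members are about the same in the share of its change in bond order that C7-C5 has made, the share of its change in bond order that O8-C2 has made, the charge on C7, the charge on O8 and the charge on C5, all at the transition state. And where on the path do these structures stand? The transition state is early in both members.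

One atom remains to be checked, the one that holds the varied group. What charge sits on C2? The charge on C2 at the transition state of the 4-bromophenyl member, -0.08 e, is more negative than that at the transition state of the cyclopropyl member, -0.05 e. Both net charges are negative, so by this measure the forecaster's guess of some positive character on C2 does not hold.

Where does each reaction end? The reaction energy in electronic energy between the separate, relaxed molecules of the two sides at ωB97M-V/def2-TZVP//B3LYP-D3(BJ)/def2-SVP in the gas phase for the 4-bromophenyl member, -35.7 kcal/mol, is higher than that for the cyclopropyl member, -36.9 kcal/mol.

A sceptic still has to ask how far the barrier gap hangs on the level of theory. At the level of the geometries, the barrier in electronic energy above the separated molecules at B3LYP-D3(BJ)/def2-SVP in the gas phase for the 4-bromophenyl member, 6.0 kcal/mol, is lower than that for the cyclopropyl member, 7.7 kcal/mol.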